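Which groups sit at the reacting atoms of `COC(=O)[C:9]#[N+:2][N-:4]C.C[C:3](c1cccs1)=[O:7]>>COC(=O)[C:9]1=[N:2][N:4](C)[C@:3](C)(c2cccs2)[O:7]1`? A methyl ester group sits on C9 and a methyl group on N4. C3 carries a methyl group and a thiophene ring, joined through the ring carbon next to sulfur.

The step drawn here, read from left to right, is a 1,3-dipolar cycloaddition of a nitrile imine to a carbonyl group.

What are the two molecules on the left? `C[N-:4][N+:2]#[C:9]C(=O)OC` is the nitrile imine, an open chain of C9, N2 and N4. C9 is triply bonded to N2, N2 bears a formal positive charge and N4 bears a formal negative charge. `C[C:3](=[O:7])c1cccs1` is a ketone, with C3 doubly bonded to O7.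

What stands on the right? `COC(=O)[C:9]1=[N:2][N:4](C)[C@:3](C)(c2cccs2)[O:7]1` is one molecule, holding a five-membered ring of C9, N2, N4, C3 and O7.

Which bonds are new? C9-O7 forms, joining the chain's carbon end to the oxygen of the ketone. N4-C3 forms, joining the chain's nitrogen end to the carbon of the ketone.

Which drawn bonds lose a bond order? C9-N2 drops to a double bond, and O7-C3 drops to a single bond.

What does each nitrogen look like on the right? N4 has three single bonds, to N2, to C3 and to its methyl group. Neither nitrogen bears a formal charge.

What does C3 carry on the right? It bears four different partners: O7, N4, the methyl group and the thiophene ring. The drawing gives this stereocentre one configuration.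

One set of geometries, optimised at B3LYP-D3(BJ)/def2-SVP, serves both levels; the energies are electronic, in the gas phase; reaction energies are differences between the separate, relaxed molecules of the two sides. This step's reaction energy reads -44.0 kcal/mol at B3LYP-D3(BJ)/def2-SVP and -36.0 kcal/mol at B3LYP-D3(BJ)/def2-TZVP; the shift is +8.0 kcal/mol. In this class, with 80 steps counted, the shift has its median at +6.3 kcal/mol; +5.3 kcal/mol to +7.9 kcal/mol holds eight of ten; this step is not among those counted; it lies over that span. On a further step of the class, the class's rule gives that step's reaction energy at B3LYP-D3(BJ)/def2-TZVP as the one at B3LYP-D3(BJ)/def2-SVP plus 6.3 kcal/mol, usually to within 1.6 kcal/mol, that span's farthest reach from its median; what the margin covers is the shift's spread among the counted steps, not the error of either level. Applied to this step, the rule turns -44.0 kcal/mol into -37.7 kcal/mol (plus 6.3 kcal/mol); the value computed at B3LYP-D3(BJ)/def2-TZVP is -36.0 kcal/mol; the two values lie 1.7 kcal/mol apart, outside the margin; without the median shift the two values lie 8.0 kcal/mol apart.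

How often such an estimate holds was counted on some computed cases of the class; for further cases it may hold less often.

On the same geometries the more reliable ωB97M-V/def2-TZVP gives this step a reaction energy of -49.4 kcal/mol.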